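`F/[CH:4]=[CH:8]/[CH:2]=[CH2:9].FC[CH:5]=[O:1]`

At the saddle point the reacting atoms form a ring of six: C4, C8, C2, C9, O1 and C5, as drawn in `F/[CH:4]=[CH:8]/[CH:2]=[CH2:9].FC[CH:5]=[O:1]>>FC[C@H:5]1[C@@H:4](F)[CH:8]=[CH:2][CH2:9][O:1]1`. The step drawn here, read from left to right, is a hetero-Diels-Alder reaction of a diene with a heterodienophile. The diene `[CH2:9]=[CH:2]/[CH:8]=[CH:4]/F` carries fluorine on C4, and its other end is the methylene carbon C9. The heterodienophile `[O:1]=[CH:5]CF` brings the carbon-oxygen double bond C5-O1, with a fluoromethyl group on C5. Two bonds form: C4-C5 and C9-O1. C4-C8, C2-C9 and C5-O1 each drop to a single bond, and C8-C2 rises to a double bond. The product `FC[C@@H:5]1[O:1][CH2:9][CH:2]=[CH:8][C@@H:4]1F` is a six-membered ring holding O1, with fluorine on C4 and the fluoromethyl group on C5.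

The saddle point and the minima on both sides were optimised at B3LYP-D3(BJ)/def2-SVP; every other level here is a single point on those structures. How high is the barrier at each level? What is the reaction energy at each? And how far does each barrier lie from the one at the geometry's own level?

For these notes, the setting, unless another is named: electronic energy, B3LYP-D3(BJ)/def2-SVP, the gas phase, with a barrier measured from the separated molecules. Starting from the geometry's own level, the step has a barrier that comes to 18.6 kcal/mol above the separated molecules, in electronic energy at B3LYP-D3(BJ)/def2-SVP in the gas phase. The first single point brings a barrier that comes to 25.1 kcal/mol above the separated molecules, in electronic energy at B3LYP/6-31G(d)//B3LYP-D3(BJ)/def2-SVP in the gas phase. Its partner on the same basis set shows a barrier that comes to 17.9 kcal/mol above the separated molecules, in electronic energy at B3LYP-D3(BJ)/6-31G(d)//B3LYP-D3(BJ)/def2-SVP in the gas phase. Another functional on that basis set yields a barrier that comes to 19.9 kcal/mol above the separated molecules, in electronic energy at M06-2X/6-31G(d)//B3LYP-D3(BJ)/def2-SVP in the gas phase. The last functional comes with two basis sets, and the first of them has a barrier that comes to 25.3 kcal/mol above the separated molecules, in electronic energy at ωB97X-D/6-311+G(d,p)//B3LYP-D3(BJ)/def2-SVP in the gas phase. The second one brings a barrier that comes to 26.6 kcal/mol above the separated molecules, in electronic energy at ωB97X-D/def2-TZVP//B3LYP-D3(BJ)/def2-SVP in the gas phase.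

Now the reaction energies, with the levels in the same order. The step starts from a reaction energy that comes to -28.9 kcal/mol between the separate, relaxed molecules of the two sides, in electronic energy at B3LYP-D3(BJ)/def2-SVP in the gas phase. Next comes a reaction energy that comes to -23.6 kcal/mol between the separate, relaxed molecules of the two sides, in electronic energy at B3LYP/6-31G(d)//B3LYP-D3(BJ)/def2-SVP in the gas phase. The partner level shows a reaction energy that comes to -29.1 kcal/mol between the separate, relaxed molecules of the two sides, in electronic energy at B3LYP-D3(BJ)/6-31G(d)//B3LYP-D3(BJ)/def2-SVP in the gas phase. After it stands a reaction energy that comes to -35.8 kcal/mol between the separate, relaxed molecules of the two sides, in electronic energy at M06-2X/6-31G(d)//B3LYP-D3(BJ)/def2-SVP in the gas phase. The last two entries are a reaction energy that comes to -28.8 kcal/mol between the separate, relaxed molecules of the two sides, in electronic energy at ωB97X-D/6-311+G(d,p)//B3LYP-D3(BJ)/def2-SVP in the gas phase. And finally a reaction energy that comes to -27.3 kcal/mol between the separate, relaxed molecules of the two sides, in electronic energy at ωB97X-D/def2-TZVP//B3LYP-D3(BJ)/def2-SVP in the gas phase closes the series.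

Now the distance of each barrier from the geometry's own level. For the first single point, with B3LYP-D3(BJ)/def2-SVP as the reference, B3LYP/6-31G(d)//B3LYP-D3(BJ)/def2-SVP gives a barrier, counted from the separated molecules, that is 6.5 kcal/mol higher, in electronic energy in the gas phase. On to its partner: with B3LYP-D3(BJ)/def2-SVP as the reference, B3LYP-D3(BJ)/6-31G(d)//B3LYP-D3(BJ)/def2-SVP moves the barrier, counted from the separated molecules, by no more than 0.7 kcal/mol, in electronic energy in the gas phase: the two values count as about the same. For the next functional, with B3LYP-D3(BJ)/def2-SVP as the reference, M06-2X/6-31G(d)//B3LYP-D3(BJ)/def2-SVP gives a barrier, counted from the separated molecules, that is 1.3 kcal/mol higher, in electronic energy in the gas phase. With the first of the last two basis sets, with B3LYP-D3(BJ)/def2-SVP as the reference, ωB97X-D/6-311+G(d,p)//B3LYP-D3(BJ)/def2-SVP gives a barrier, counted from the separated molecules, that is 6.7 kcal/mol higher, in electronic energy in the gas phase. For the second, with B3LYP-D3(BJ)/def2-SVP as the reference, ωB97X-D/def2-TZVP//B3LYP-D3(BJ)/def2-SVP gives a barrier, counted from the separated molecules, that is 8.0 kcal/mol higher, in electronic energy in the gas phase.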